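`CCC[C:7](=[O:4])[CH2:3][B:9](C)C`

Boron B9 carries two methyl groups and sits on the methylene carbon C3. C3 is bonded to the carbonyl carbon C7, and C7 also bears the propyl chain and the carbonyl oxygen O4. So C3 and O4 are both neighbours of C7, and B9 is bonded to C3 alone. The step as drawn is `CCC[C:7](=[O:4])[CH2:3][B:9](C)C>>CCC[C:7]([O:4][B:9](C)C)=[CH2:3]`. As drawn, from left to right, this step is a 1,3-shift of boron from carbon to oxygen in an alpha-boryl ketone. To the right of the arrow B9 sits on O4, and C3 is the methylene end of a carbon-carbon double bond. B9-O4 forms and B9-C3 breaks, while C3-C7 rises to a double bond and C7-O4 drops to a single bond.

The forecaster argued that the new boron-oxygen bond would be much stronger than the boron-carbon bond lost. It expected a strongly exothermic step on those grounds. The forecaster reasoned that the oxygen lone pair should coordinate to the empty orbital on boron while B9-C3 was still little stretched. Dative attack at an empty orbital should cost little, while breaking a covalent bond should cost a lot. The forecaster concluded that B9-O4 would change before B9-C3. In a strongly downhill step the transition state should resemble the reactant and lie early, with B9-C3 still largely intact. The forecaster pictured one smooth concerted stage with no intermediate. It guessed a barrier from the kind of shift and the favourable energy balance.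

The calculation can now speak. The level is B3LYP-D3(BJ)/def2-SVP in the gas phase and the energies are given in electronic energy, unless something else is named; a barrier is counted from the minimum at the reactant end of the path. The bond orders are of Wiberg's kind, in the IAO basis.

How long are B9-O4 and B9-C3 on the way up? 25% into the stretch of the path in which the bonds change, the electronic energy at B3LYP-D3(BJ)/def2-SVP in the gas phase stands at 5.3 kcal/mol above the minimum at the reactant end of the path; B9-O4 is 1.85 Å long (bond order 0.43), B9-C3 is 1.66 Å long (0.85).

Where does the transition state lie? The transition state lies at 43% of the stretch of the path in which the bonds change. The blind forecast that the transition state would be early does not hold: the two forming and breaking bonds have made 51% of their change in bond order at the transition state, on average: by that measure (under 40% early, over 60% late) it is central; where it lies on the way, in per cent of the stretch, is another measure.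

In what sequence do B9-O4 and B9-C3 change? B9-O4 is half changed at 37% of the stretch of the path in which the bonds change; B9-C3 is half changed at 45% of that stretch. The blind forecast that B9-O4 would change before B9-C3 along the path has the numbers leaning in its favour: they put B9-O4 ahead, though not by enough on every measure for a firm call.

How high is the barrier? The calculation gives a 7.2 kcal/mol barrier in electronic energy above the minimum at the reactant end of the path at ωB97M-V/def2-TZVP//B3LYP-D3(BJ)/def2-SVP in the gas phase. Next to it stands an 8.6 kcal/mol barrier in electronic energy above the minimum at the reactant end of the path at B3LYP-D3(BJ)/def2-SVP in the gas phase. The blind forecast of 14.0 kcal/mol for the barrier in electronic energy above the minimum at the reactant end of the path at B3LYP-D3(BJ)/def2-SVP in the gas phase was 5.4 kcal/mol too high.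

And the shape of the whole path? The blind forecast that the path would run in one stage holds: the path runs in one stage.

Beyond the saddle point, look again at B9-O4 and B9-C3. 74% into the stretch of the path in which the bonds change, the electronic energy at B3LYP-D3(BJ)/def2-SVP in the gas phase stands at 6.5 kcal/mol below the minimum at the reactant end of the path; B9-O4 is 1.41 Å long (bond order 1.01), B9-C3 is 2.62 Å long (0.05).

The point at 74% of that stretch is not the path's end: its energy stands 11.9 kcal/mol above the minimum at the product end of the path. The step has a reaction energy in electronic energy between the minima at the two ends of the path at B3LYP-D3(BJ)/def2-SVP in the gas phase that comes to -18.4 kcal/mol.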